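`CC(=O)N[c:7]1o[cH:9][cH:3][cH:6]1.C1COC([CH:5]=[O:4])O1`

What does it do to this reaction between a furan and an aldehyde if the ethyl group on C7 is replaced by an acetamido group?

Let us begin with what the drawing shows. The furan `CC(=O)N[c:7]1[cH:6][cH:3][cH:9]o1` carries the acetamido group on C7, a ring carbon bonded to the ring oxygen, and `CCc1ccco1` carries the ethyl group on that very atom. The partner in both is the aldehyde `[O:4]=[CH:5]C1OCCO1`, whose carbonyl carbon C5 bears a ring of five atoms with two oxygens in it. The whole change for the acetamido member is drawn as `CC(=O)N[c:7]1o[cH:9][cH:3][cH:6]1.C1COC([CH:5]=[O:4])O1>>CC(=O)N[C@:7]12O[C@H:9]([CH:3]=[CH:6]1)[O:4][C@H:5]2C1OCCO1`. Two bonds form: C7-C5 and C9-O4. C5-O4 drops to a single bond and C6-C3 rises to a double bond. So the group that varies stands directly on an atom that gains a bond, and nothing else differs between the two reactions.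

The forecaster reasoned that the furan must push electron density into C5, and that release of electrons at C7 should help. The forecaster thought the acetamido nitrogen a strong donor into the ring, but was probably mistaken to see its effect falling on C7 itself, since such a donor enriches mainly C6 and the far carbon C9. It judged the ethyl group a weak donor that would give a small acceleration. The forecaster expected the acetamido member to have the lower barrier; it also guessed how wide the gap between the two barriers would be.

Here the level is ωB97M-V/def2-TZVP//B3LYP-D3(BJ)/def2-SVP in the gas phase, energies are told in electronic energy and a barrier is measured from the separated molecules, save where something else is named. The members are compared by their exo transition states, and the endo ones are left out. The blind forecast that the acetamido member would have the lower barrier holds: the barrier in electronic energy above the separated molecules at ωB97M-V/def2-TZVP//B3LYP-D3(BJ)/def2-SVP in the gas phase for the ethyl member, 20.1 kcal/mol, is higher than that for the acetamido member, 18.5 kcal/mol. The barrier in electronic energy above the separated molecules at ωB97M-V/def2-TZVP//B3LYP-D3(BJ)/def2-SVP in the gas phase of the acetamido member lies 1.6 kcal/mol below that of the ethyl member. On the size of that gap, the blind forecast of 4.0 kcal/mol for the gap by which the acetamido member would lie below the other, both barriers taken in electronic energy above the separated molecules at ωB97M-V/def2-TZVP//B3LYP-D3(BJ)/def2-SVP in the gas phase, came out 2.4 kcal/mol too large.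

Now for the transition states, taking the forming bonds one at a time. By bond order is meant the Wiberg bond order in the IAO basis, at B3LYP-D3(BJ)/def2-SVP. The group stands on C7. The bond to ask about next is C7-C5. C7-C5 at the transition state of the acetamido member, 1.91 Å, is longer than that bond at the transition state of the ethyl member, 1.87 Å. The other forming bond is C9-O4, which joins the aldehyde oxygen to the other ring carbon beside the ring oxygen. The two members are about the same in the C9-O4 distance, the share of its change in bond order that C7-C5 has made and the share of its change in bond order that C9-O4 has made, all at the transition state. Within each member the two bonds can be set against each other: C7-C5 is further along than C9-O4 at the transition state of the acetamido member, and at the transition state of the ethyl member, C7-C5 is further along than C9-O4. Placing each saddle point on the path from reactants to product, the transition state is central in both members.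

At the end of the step stand the products, `CC(=O)N[C@]12C=C[C@H](O[C@H]1C1OCCO1)O2` for the acetamido member and `CC[C@]12C=C[C@H](O[C@H]1C1OCCO1)O2` for the ethyl member. The reaction energy in electronic energy between the separate, relaxed molecules of the two sides at ωB97M-V/def2-TZVP//B3LYP-D3(BJ)/def2-SVP in the gas phase for the acetamido member, -4.9 kcal/mol, is lower than that for the ethyl member, -3.2 kcal/mol. Another pair of barriers remains: the barrier in electronic energy above the separated molecules at B3LYP-D3(BJ)/def2-SVP in the gas phase for the acetamido member, 15.5 kcal/mol, is lower than that for the ethyl member, 17.6 kcal/mol.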